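How close can somebody get to the barrier and the transition state of this step from the structures alone?

Start with what the forecaster had in hand. It could see the drawn reaction, the bonds that change, the level and the medium, and it could see no number of the calculation. The reaction is `Fc1cc(F)cc([C:3]([CH:4]=[C:6]=[O:2])=[O:7])c1.[CH2:5]=[O:1]>>Fc1cc(F)cc([C:3]2=[CH:4][C:6](=[O:2])[O:1][CH2:5][O:7]2)c1`. As drawn, from left to right, this step is a [4+2] cycloaddition of an alpha-oxoketene with a carbonyl compound to a 1,3-dioxin-4-one. Partner A is `[O:2]=[C:6]=[CH:4][C:3](=[O:7])c1cc(F)cc(F)c1`, which bears O2, C3, C4, C6 and O7, and partner B is `[CH2:5]=[O:1]`, which bears O1 and C5.

Keep the drawing in front of you and read the two sides against each other. Two bonds form, O7-C5 and C6-O1. C3-C4 rises to a double bond, and O7-C3, C4-C6 and C5-O1 each drop to a single bond. The product carries a six-membered ring. The difluorophenyl group stands on C3 on both sides.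

Now comes the forecaster's line of thought, step by step. The forecaster judged C6 the most electrophilic site of the system. It reasoned that C6 sits between two cumulated double bonds and that its neighbour C4 carries an acyl group that withdraws density. The forecaster expected O1 to approach C6 as the first and dominant interaction. O7 was thought to be a poorer nucleophile that would attack C5 only once the new bond at C6 had pushed charge through the conjugated frame. The forecaster concluded that C6-O1 would be well on its way at the transition state while O7-C5 would still be long. The forecaster argued that the difluorophenyl group should enhance the electrophilicity at C6 and lower the barrier. It expected formaldehyde to bring minimal cost as the simplest carbonyl. The forecaster concluded that the transition state would sit centrally along the path because one bond would be far advanced while the other would lag.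

Now to the calculation, one item at a time, and the height of the climb comes first. Unless something else is named, an energy here is a free energy (low modes after Grimme, 1 M) at ωB97M-V/def2-TZVP on geometries from B3LYP-D3(BJ)/def2-SVP in the gas phase, and a barrier is counted from the complex of the two partners. The calculation gives a barrier of 10.7 kcal/mol in free energy (low modes after Grimme, 1 M) above the complex of the two partners at ωB97M-V/def2-TZVP//B3LYP-D3(BJ)/def2-SVP in the gas phase. The blind forecast of 16.0 kcal/mol for the barrier in free energy (low modes after Grimme, 1 M) above the complex of the two partners at ωB97M-V/def2-TZVP//B3LYP-D3(BJ)/def2-SVP in the gas phase lies 5.3 kcal/mol over the calculated value. Across the whole step, the path has a reaction energy in free energy (low modes after Grimme, 1 M) between the minima at the two ends of the path at ωB97M-V/def2-TZVP//B3LYP-D3(BJ)/def2-SVP in the gas phase that comes to -21.7 kcal/mol.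

Next come the two new bonds, where the optimised structure has C6-O1 at 2.16 Å at the transition state. The forecast of 1.75 Å for C6-O1 is 0.41 Å shorter than the calculated value. The companion bond comes with O7-C5 at 2.21 Å, and the forecast of 2.30 Å for O7-C5 is 0.09 Å longer than the calculated value and counts as a hit. In the finished ring the calculation has O7-C5 at 1.42 Å at the product end of the path and C6-O1 at 1.38 Å.

What has happened to the old bonds at the saddle point? By bond order is meant the Wiberg bond order in the IAO basis, by charge the IAO charge, at B3LYP-D3(BJ)/def2-SVP. In partner A the saddle point has a bond order of 1.64 for O7-C3 at the transition state, a bond order of 1.49 for C4-C6 and a bond order of 1.17 for C3-C4. In partner B stands a bond order of 1.78 for C5-O1.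

What does it cost to bend the partners into this shape? The electronic distortion energy of partner B at B3LYP-D3(BJ)/def2-SVP in the gas phase, 1.0 kcal/mol, is smaller than that of partner A, 9.9 kcal/mol. Between the two bent partners acts an electronic interaction energy of -13.0 kcal/mol between the two distorted partners at the transition state at B3LYP-D3(BJ)/def2-SVP in the gas phase. On the orbital side, the gap from the HOMO of partner A to the LUMO of partner B at B3LYP-D3(BJ)/def2-SVP, 6.0 eV, is larger than the gap from the HOMO of partner B to the LUMO of partner A at B3LYP-D3(BJ)/def2-SVP, 5.1 eV.

The look of the transition state remains, and for that question we turn back to the new bonds. The saddle point has a bond order of 0.16 for O7-C5 at the transition state and a bond order of 0.17 for C6-O1. O7-C5 has made 14% of its change in bond order, and C6-O1 has made 16% of its change in bond order. The two forming bonds have made 15% of their change in bond order on average, with a synchronicity of 0.93 at the transition state. They are thus more evenly advanced than in the forecast, which had C6-O1 far ahead of O7-C5. The blind forecast that the transition state would be central does not hold: this is an early transition state.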